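Which groups sit on the reacting atoms? The drawing answers that before any energy does: `CN(C)C(=O)c1ccc(-[c:8]2[n:4][s:2][c:5](=O)[o:9]2)cc1>>CN(C)C(=O)c1ccc([C:8]#[N+:4][S-:2])cc1.O=[C:5]=[O:9]`. On the left stands a five-membered ring of C8, N4, S2, C5 and O9. C8 carries a benzene ring, and that benzene ring bears a dimethylamide group in the para position. C5 carries a carbonyl oxygen and is bonded to S2 and O9. The step drawn here, read from left to right, is a loss of carbon dioxide from a 1,3,4-oxathiazol-2-one to a nitrile sulfide. Two bonds break, C8-O9 and S2-C5. C5 leaves with O9 and its carbonyl oxygen as carbon dioxide, so C5-O9 rises to a double bond. C8 and N4 stay joined, and the product on the right draws them with a triple bond, with a formal positive charge on N4 and a formal negative charge on S2.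

A sceptic wants three things from this step. How high does the saddle point lie? What does each other level give for that saddle point? How far does each of those numbers stand from the first one? The saddle point and the minima on both sides were optimised at B3LYP-D3(BJ)/def2-SVP, and every other level here is a single point on those structures. Barriers are counted from the reactant at its lowest located minimum; unless something else is named they are given in electronic energy, in the gas phase, at B3LYP-D3(BJ)/def2-SVP. The saddle point itself stands at a barrier of 34.1 kcal/mol in electronic energy above the reactant at its lowest located minimum at B3LYP-D3(BJ)/def2-SVP in the gas phase.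

Take the level that keeps the basis set: it yields a barrier of 40.3 kcal/mol in electronic energy above the reactant at its lowest located minimum at PBE0-D3(BJ)/def2-SVP//B3LYP-D3(BJ)/def2-SVP in the gas phase. A level with another basis set as well brings a barrier of 41.8 kcal/mol in electronic energy above the reactant at its lowest located minimum at M06-2X/6-31G(d)//B3LYP-D3(BJ)/def2-SVP in the gas phase. The remaining level, again with a basis set of its own, gives a barrier of 42.0 kcal/mol in electronic energy above the reactant at its lowest located minimum at ωB97M-V/def2-TZVP//B3LYP-D3(BJ)/def2-SVP in the gas phase.

What about the other end of the path, with carbon dioxide gone and both products relaxed? The level of the geometry assigns a 14.5 kcal/mol reaction energy in electronic energy between the separate, relaxed molecules of the two sides at B3LYP-D3(BJ)/def2-SVP in the gas phase. The same question put to the second level brings a 21.5 kcal/mol reaction energy in electronic energy between the separate, relaxed molecules of the two sides at PBE0-D3(BJ)/def2-SVP//B3LYP-D3(BJ)/def2-SVP in the gas phase. The third answers with a 20.0 kcal/mol reaction energy in electronic energy between the separate, relaxed molecules of the two sides at M06-2X/6-31G(d)//B3LYP-D3(BJ)/def2-SVP in the gas phase. The fourth answers with a 22.0 kcal/mol reaction energy in electronic energy between the separate, relaxed molecules of the two sides at ωB97M-V/def2-TZVP//B3LYP-D3(BJ)/def2-SVP in the gas phase.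

That leaves the third question, how far each barrier stands from the one at the geometry's own level. Take the levels in the same order. Going from B3LYP-D3(BJ)/def2-SVP to PBE0-D3(BJ)/def2-SVP//B3LYP-D3(BJ)/def2-SVP, in electronic energy in the gas phase, raises the barrier, counted from the reactant at its lowest located minimum, by 6.2 kcal/mol. For the next level, going from B3LYP-D3(BJ)/def2-SVP to M06-2X/6-31G(d)//B3LYP-D3(BJ)/def2-SVP, in electronic energy in the gas phase, raises the barrier, counted from the reactant at its lowest located minimum, by 7.6 kcal/mol. And for the remaining one, going from B3LYP-D3(BJ)/def2-SVP to ωB97M-V/def2-TZVP//B3LYP-D3(BJ)/def2-SVP, in electronic energy in the gas phase, raises the barrier, counted from the reactant at its lowest located minimum, by 7.9 kcal/mol.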